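Let us put the step on the board and look at what hangs on the reacting atoms: `O=[C:6]1[CH:9]=[C:7](c2ccco2)[C@@H:8]1Cl>>O=[C:6]=[CH:9]/[C:7](c1ccco1)=[CH:8]\Cl`. On the left we have a ring of four carbon atoms. C6 carries the carbonyl oxygen, C8 carries the chlorine and one hydrogen, C7 carries the furyl group, and C9 carries one hydrogen. On the right the ring is gone. C6 now sits between the oxygen and C9 in a ketene unit, and the chlorine and the furyl group stand on the two ends of a new alkene. Reading across the arrow, C6-C8 breaks, C6-C9 rises to a double bond, C7-C8 rises to a double bond, and C9-C7 drops to a single bond. As drawn, from left to right, this step is an electrocyclic ring opening of a cyclobutenone to a vinylketene.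

What would we say about the climb with only this drawing to go on? The forecaster reasoned that a carbonyl carbon already trigonal and a stabilised forming ketene would make this opening easier than that of a plain cyclobutene. It mistook the chlorine, which ends cis to C9 in the drawing and so rotates inward, for an outward-rotating one, and on that premise expected it to ease the climb a little further. Conjugation with the furyl group should help slightly as well.

The forecaster then turned to the balance between the two ends. It reasoned that the opening trades a carbonyl and an alkene for a ketene and a diene-like system. The forecaster assumed that ketenes are less stable per bond. Conjugation with the furyl ring and the chloroalkene should pull the balance back toward thermoneutral. The product was expected to lie above the reactant.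

Now we need an energy on the board, so we agree on the terms: the level is ωB97M-V/def2-TZVP//B3LYP-D3(BJ)/def2-SVP in the gas phase and the energies are given in electronic energy, unless something else is named; a barrier is counted from the minimum at the reactant end of the path. For the saddle point, the calculation gives a barrier in electronic energy above the minimum at the reactant end of the path at ωB97M-V/def2-TZVP//B3LYP-D3(BJ)/def2-SVP in the gas phase that comes to 34.1 kcal/mol. The blind forecast of 26.0 kcal/mol for the barrier in electronic energy above the minimum at the reactant end of the path at ωB97M-V/def2-TZVP//B3LYP-D3(BJ)/def2-SVP in the gas phase was 8.1 kcal/mol too low.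

Let us go through the other levels we have for this saddle point. On the geometries optimised at B3LYP-D3(BJ)/def2-SVP, the saddle point's and those of the minima on both sides, the barrier in electronic energy above the minimum at the reactant end of the path in the gas phase comes to 31.4 kcal/mol at B3LYP-D3(BJ)/def2-SVP, 35.2 kcal/mol at M06-2X/6-31G(d), 33.5 kcal/mol at M06-2X/def2-TZVP, 34.3 kcal/mol at PBE0-D3(BJ)/def2-SVP and 34.1 kcal/mol at ωB97M-V/def2-TZVP. We can take the shifts one at a time, each against the level of the geometries. In electronic energy in the gas phase, the change from B3LYP-D3(BJ)/def2-SVP to M06-2X/6-31G(d)//B3LYP-D3(BJ)/def2-SVP raises the barrier, counted from the minimum at the reactant end of the path, by 3.8 kcal/mol. Next, in electronic energy in the gas phase, the change from B3LYP-D3(BJ)/def2-SVP to M06-2X/def2-TZVP//B3LYP-D3(BJ)/def2-SVP raises the barrier, counted from the minimum at the reactant end of the path, by 2.1 kcal/mol. And in electronic energy in the gas phase, the change from B3LYP-D3(BJ)/def2-SVP to PBE0-D3(BJ)/def2-SVP//B3LYP-D3(BJ)/def2-SVP raises the barrier, counted from the minimum at the reactant end of the path, by 3.0 kcal/mol.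

Where does the step lead? The opening has a reaction energy of -2.5 kcal/mol in electronic energy between the minima at the two ends of the path at B3LYP-D3(BJ)/def2-SVP in the gas phase. It also has a reaction energy of -0.4 kcal/mol in electronic energy between the minima at the two ends of the path at ωB97M-V/def2-TZVP//B3LYP-D3(BJ)/def2-SVP in the gas phase. The blind forecast of 3.0 kcal/mol for the reaction energy in electronic energy between the minima at the two ends of the path at ωB97M-V/def2-TZVP//B3LYP-D3(BJ)/def2-SVP in the gas phase was 3.4 kcal/mol too high.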